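Start with what sits on the reacting atoms of `C[c:5]1[n:8][n:11][cH:2][n:3][n:10]1.C[C:1](C)=[CH2:9]>>C[C@:5]12[N:8]=[N:11][C@H:2]([N:3]=[N:10]1)[CH2:9][C:1]2(C)C`: C5 carries a methyl group, C2 a hydrogen, C1 two methyl groups and C9 two hydrogens. As drawn, from left to right, this step is a Diels-Alder reaction of an azine with an alkene.

What is the azine? `C[c:5]1[n:8][n:11][cH:2][n:3][n:10]1` is a six-membered ring of two carbons and four nitrogens. The carbons are C5 and C2, and you reach one from the other over two nitrogens on either side: N8 and N11 on one path, N10 and N3 on the other. Each ring nitrogen carries nothing beyond its two ring neighbours. And the alkene? `[CH2:9]=[C:1](C)C` has one carbon-carbon double bond, C1-C9, with a methylene end at C9 and both methyl groups on C1, which leaves C1 with no hydrogen.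

Which atoms meet? Look at the labels in the product. C5 binds C1 and C2 binds C9, so two bonds form, C5-C1 and C2-C9, and nothing breaks. You pair the methyl-bearing ring carbon with the alkene carbon that carries two methyl groups, and the ring carbon with the hydrogen with the methylene end. C1-C9 drops to a single bond. In the ring, C5-N8, C5-N10, N3-C2 and N11-C2 each drop to a single bond, while N8-N11 and N10-N3 each rise to a double bond.

What do you have at the end? A bicycle: C5 and C2 are its bridgeheads, joined by three bridges of two atoms each, namely N8 and N11, N10 and N3, C1 and C9. C5 now bears its methyl group, two nitrogens and C1; C2 bears its hydrogen, two nitrogens and C9.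

Both barriers count from the separated molecules, at B3LYP-D3(BJ)/def2-SVP in the gas phase, with geometries and harmonic frequencies of that level; in this class two molecules meet at the saddle point. Vibrations keep half a quantum each even at absolute zero: the zero-point energy; its change on the way to the saddle point goes into the barrier. In electronic energy 10.6 kcal/mol, with zero-point energy 12.7 kcal/mol: this reaction's correction comes to +2.1 kcal/mol. Over 223 counted reactions of the class: a median of +1.8 kcal/mol, +1.5 kcal/mol to +2.1 kcal/mol for four in five. A margin of 0.3 kcal/mol around the electronic barrier plus 1.8 kcal/mol took in at least four in five of these reactions: keep it for a further reaction. This reaction's own sum, 12.4 kcal/mol, misses the computed 12.7 kcal/mol by 0.3 kcal/mol: inside the margin.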